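`Fc1c(F)c(F)c(-c2cccc[n:1]2)c(F)c1F.[CH2:3]1[O:7][O:5]1`

Look with me at the nitrogen N1, at the carbons beside it, and at the three-membered ring of its partner in this drawing: `Fc1c(F)c(F)c(-c2cccc[n:1]2)c(F)c1F.[CH2:3]1[O:7][O:5]1>>Fc1c(F)c(F)c(-c2cccc[n+:1]2[O-:7])c(F)c1F.[CH2:3]=[O:5]`.

As drawn, from left to right, this step is an oxidation of a pyridine at nitrogen to its N-oxide by a dioxirane.

What stands next to N1? You are looking at a six-membered pyridine ring, and N1 has two carbon neighbours in it. One of them carries a hydrogen. The other carries a second six-membered ring, a benzene ring with a fluorine on each of its five remaining carbons, and this pentafluorophenyl group is attached right beside the reacting nitrogen. On the left-hand side N1 bears no formal charge and has no bond to oxygen.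

And the partner? It is a dioxirane with two hydrogens on its carbon. C3, O5 and O7 make up its three-membered ring, with O5 and O7 bonded directly to each other and each of them bonded to C3.

Now turn to the right-hand side of the drawing. What is new there? N1-O7 is a new bond, and O7 passes from the dioxirane to the nitrogen. N1 now bears a formal positive charge, and O7 bears a formal negative charge. What is gone? O7-O5 breaks and O7-C3 breaks, and with these two bonds lost the three-membered ring is open. What becomes of the two atoms that O7 leaves? The O5-C3 bond rises to a double bond, and the molecule they form is formaldehyde.

The two levels differ in how the energy is computed, not in the structures: the geometries are those of B3LYP-D3(BJ)/def2-SVP; all energies are electronic energies in the gas phase; a reaction energy is the difference between the separate, relaxed molecules of the two sides.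

The reaction energy of this step is -33.0 kcal/mol at B3LYP/def2-SVP, -34.4 kcal/mol at B3LYP-D3(BJ)/def2-SVP: the reaction energy shifts by -1.4 kcal/mol.

Over 36 counted steps of this class, the median shift is -0.7 kcal/mol, with eight of ten between -1.3 kcal/mol and -0.3 kcal/mol; among those counted, this step lies under that span.

Given a further step of the class, take 0.7 kcal/mol off its reaction energy at B3LYP/def2-SVP to estimate the one at B3LYP-D3(BJ)/def2-SVP; 0.6 kcal/mol is the margin (how far that span reaches from its median); that margin is on the change of level alone; the margin, 0.6 kcal/mol, is more than half of the median's 0.7 kcal/mol: the rule tells which way the reaction energy shifts rather than by how much.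

This step by the rule: -33.0 kcal/mol less 0.7 kcal/mol comes to -33.7 kcal/mol; the calculation at B3LYP-D3(BJ)/def2-SVP has -34.4 kcal/mol, a gap of 0.7 kcal/mol, outside the margin; taken over unchanged, the value at B3LYP/def2-SVP would lie 1.4 kcal/mol from the one at B3LYP-D3(BJ)/def2-SVP. On the same geometries the more reliable ωB97M-V/def2-TZVP gives this step a reaction energy of -26.9 kcal/mol.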